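The forecaster could see two drawn structures, the list of bonds that change, and the question; no energy, no distance and no bond order from the calculation was available to it. The reactant is `[H]/N=[C:7]1\[N:4]([CH2:9]C)[CH:3]1C`, a three-membered ring made of C3, N4 and C7. C7 carries an exocyclic imine nitrogen, N4 carries an ethyl group through its methylene carbon C9, and C3 carries a methyl group. The product is `C[CH2:9][CH:3](C)[N:4]=[C:7]=N`, an open chain in which C7 stands between two doubly bonded nitrogen atoms. Reading one structure against the other, C3-C7 breaks and the ring is lost. C9-N4 breaks as well, and C3-C9 forms, so that the ethyl group ends on the carbon that was in the ring. The bond N4-C7, drawn single in the reactant, rises to a double bond in the product. The reacting atoms C3, N4, C7 and C9 make up a ring of four atoms at the transition state.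

From this much the forecaster pictured the ethyl group walking from N4 to C3 while the ring opens. The forecaster reasoned that the opening of the small ring and the cumulated product should pull the reaction toward the product side. It reasoned also that an alkyl group should be a reluctant migrant, since its carbon would have to pass through a five-coordinate arrangement with no lone pair and no pi system of its own to help. The forecaster thought that the methyl group on C3 and the imine nitrogen on C7 could offer some relief. The forecaster concluded that breaking two sigma bonds while making one would be costly, and it expected the barrier to reflect that cost. For the geometry, the forecaster expected C3-C7 to be clearly stretched at the saddle point though still in contact, and it expected C9-N4 to be stretched too, with C9 bridging N4 and C3. On the position of the saddle point the forecaster argued that the pull toward the product would be offset by the need to bridge and to break two bonds, so it guessed a central transition state.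

The calculated geometry comes next, beginning with the ring bond. The optimised reactant has C3-C7 measuring 1.46 Å at the reactant end of the path, and at the saddle point the calculation finds C3-C7 measuring 1.46 Å at the transition state. The forecast of 2.05 Å for C3-C7 was 0.59 Å too long. The bond from the migrating carbon to nitrogen starts with C9-N4 measuring 1.46 Å at the reactant end of the path, and the saddle point shows C9-N4 measuring 1.89 Å at the transition state. For this distance, the forecast of 1.90 Å for C9-N4 was 0.01 Å too long, which counts as a hit. The new bond appears as C3-C9 measuring 1.95 Å, against C3-C9 measuring 1.54 Å at the product end of the path.

How far each bond has come is a question for the bond orders; the bond orders are of Wiberg's kind, in the IAO basis and the charges are IAO charges, at B3LYP-D3(BJ)/def2-SVP. The saddle point carries a bond order of 0.92 for C3-C7 at the transition state, beside a bond order of 0.47 for C9-N4 and a bond order of 0.49 for C3-C9. The fourth bond of the reacting ring shows a bond order of 1.31 for N4-C7. Expressed as progress, C9-N4 has made 52% of its change in bond order, and C3-C9 has made 49% of its change in bond order. For the ring bond, C3-C7 has made 4% of its change in bond order. As for the sequence, along the path C9-N4 changes before C3-C7, and along the path C3-C9 changes before C3-C7. The path has a single stage, and the computed structure has a synchronicity of 0.55 at the transition state. On average the three forming and breaking bonds stand at 35% of their change in bond order at the transition state. On where the saddle point lies along the path, the blind forecast that the transition state would be central does not hold: the saddle point is early.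

The energies remain, and their convention has to be fixed beforehand: barriers are counted from the minimum at the reactant end of the path; unless something else is named they are given in electronic energy, in the gas phase, at ωB97M-V/def2-TZVP//B3LYP-D3(BJ)/def2-SVP. Across the step the calculation yields a reaction energy in electronic energy between the minima at the two ends of the path at ωB97M-V/def2-TZVP//B3LYP-D3(BJ)/def2-SVP in the gas phase that comes to -27.1 kcal/mol. The climb to the saddle point is a barrier in electronic energy above the minimum at the reactant end of the path at ωB97M-V/def2-TZVP//B3LYP-D3(BJ)/def2-SVP in the gas phase that comes to 72.7 kcal/mol. The blind forecast of 45.0 kcal/mol for the barrier in electronic energy above the minimum at the reactant end of the path at ωB97M-V/def2-TZVP//B3LYP-D3(BJ)/def2-SVP in the gas phase was 27.7 kcal/mol too low.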